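In `Cl[C:4]1=[CH:3][CH:8]=[CH:6]CC1.C[C:2]#[C:1]C#N>>C[C:2]1=[C:1](C#N)[C@H:6]2CC[C@:4]1(Cl)[CH:3]=[CH:8]2` two bonds have to be made, C4-C2 and C6-C1, and no bonded pair of atoms is separated. The step drawn here, read from left to right, is a Diels-Alder reaction with an alkyne as the dienophile. The six-membered ring of `Cl[C:4]1=[CH:3][CH:8]=[CH:6]CC1` carries the chlorine on C4, holds double bonds at C4-C3 and C8-C6, has a single bond at C3-C8, and is completed by two methylene groups. In `C[C:2]#[C:1]C#N`, C2 bears the methyl group and C1 the cyano group, with a triple bond between them. In the product `C[C:2]1=[C:1](C#N)[C@@H:6]2[CH:8]=[CH:3][C@@:4]1(Cl)CC2`, C3-C8 rises to a double bond, while C4-C3 and C8-C6 each drop to a single bond. C2-C1 is drawn there as a double bond, with the methyl group and the cyano group still on its two carbons. C4 and C6 are now joined by three bridges of two carbons each: C3 and C8, C2 and C1, and the two methylene carbons.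

The saddle point and the minima on both sides were optimised at B3LYP-D3(BJ)/def2-SVP, and at the saddle point the reacting atoms form a ring of six atoms. Each further level below is a single point on those structures. How high is the barrier at the level that supplied the structures, and what is the reaction energy there? By how much does each number differ at the other levels?

What follows is electronic energy at B3LYP-D3(BJ)/def2-SVP in the gas phase, with each barrier counted from the separated molecules, wherever nothing else is named. The calculation finds a barrier that comes to 16.5 kcal/mol above the separated molecules, in electronic energy at B3LYP-D3(BJ)/def2-SVP in the gas phase. The overall step comes out at a reaction energy of -49.0 kcal/mol between the separate, relaxed molecules of the two sides, in electronic energy at B3LYP-D3(BJ)/def2-SVP in the gas phase.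

Four of the single points share one basis set and differ in functional, and a fifth keeps the functional of the fourth with another basis set. The first of the four yields a barrier that comes to 17.8 kcal/mol above the separated molecules, in electronic energy at PBE0-D3(BJ)/def2-TZVP//B3LYP-D3(BJ)/def2-SVP in the gas phase. For the overall step it yields a reaction energy of -53.3 kcal/mol between the separate, relaxed molecules of the two sides, in electronic energy at PBE0-D3(BJ)/def2-TZVP//B3LYP-D3(BJ)/def2-SVP in the gas phase. Set against B3LYP-D3(BJ)/def2-SVP, PBE0-D3(BJ)/def2-TZVP//B3LYP-D3(BJ)/def2-SVP raises the barrier, counted from the separated molecules, by 1.3 kcal/mol; both barriers are in electronic energy in the gas phase.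

The second brings a barrier that comes to 22.5 kcal/mol above the separated molecules, in electronic energy at M06-2X/def2-TZVP//B3LYP-D3(BJ)/def2-SVP in the gas phase. Its value for the overall step is a reaction energy of -46.6 kcal/mol between the separate, relaxed molecules of the two sides, in electronic energy at M06-2X/def2-TZVP//B3LYP-D3(BJ)/def2-SVP in the gas phase. Set against B3LYP-D3(BJ)/def2-SVP, M06-2X/def2-TZVP//B3LYP-D3(BJ)/def2-SVP raises the barrier, counted from the separated molecules, by 6.0 kcal/mol; both barriers are in electronic energy in the gas phase.

The third brings a barrier that comes to 22.4 kcal/mol above the separated molecules, in electronic energy at ωB97M-V/def2-TZVP//B3LYP-D3(BJ)/def2-SVP in the gas phase. The overall step stands at a reaction energy of -51.8 kcal/mol between the separate, relaxed molecules of the two sides, in electronic energy at ωB97M-V/def2-TZVP//B3LYP-D3(BJ)/def2-SVP in the gas phase. Set against B3LYP-D3(BJ)/def2-SVP, ωB97M-V/def2-TZVP//B3LYP-D3(BJ)/def2-SVP raises the barrier, counted from the separated molecules, by 5.9 kcal/mol; both barriers are in electronic energy in the gas phase.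

The fourth brings a barrier that comes to 25.0 kcal/mol above the separated molecules, in electronic energy at ωB97X-D/def2-TZVP//B3LYP-D3(BJ)/def2-SVP in the gas phase. Here the overall step stands at a reaction energy of -48.3 kcal/mol between the separate, relaxed molecules of the two sides, in electronic energy at ωB97X-D/def2-TZVP//B3LYP-D3(BJ)/def2-SVP in the gas phase. Set against B3LYP-D3(BJ)/def2-SVP, ωB97X-D/def2-TZVP//B3LYP-D3(BJ)/def2-SVP raises the barrier, counted from the separated molecules, by 8.5 kcal/mol; both barriers are in electronic energy in the gas phase.

What remains is the change of basis set. This last single point brings a barrier that comes to 23.3 kcal/mol above the separated molecules, in electronic energy at ωB97X-D/6-311+G(d,p)//B3LYP-D3(BJ)/def2-SVP in the gas phase. For the overall step it brings a reaction energy of -50.8 kcal/mol between the separate, relaxed molecules of the two sides, in electronic energy at ωB97X-D/6-311+G(d,p)//B3LYP-D3(BJ)/def2-SVP in the gas phase. Set against B3LYP-D3(BJ)/def2-SVP, ωB97X-D/6-311+G(d,p)//B3LYP-D3(BJ)/def2-SVP raises the barrier, counted from the separated molecules, by 6.8 kcal/mol; both barriers are in electronic energy in the gas phase.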